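`C[CH:2](C)[C:1](=[O:4])[N-:6][N+:3](C)(C)C`

You have three bonds to account for, C2-N6 to be made, C2-C1 and N6-N3 to be broken, and here they are in the reaction as drawn: `C[CH:2](C)[C:1](=[O:4])[N-:6][N+:3](C)(C)C>>C[CH:2](C)[N:6]=[C:1]=[O:4].C[N:3](C)C`.

The step drawn here, read from left to right, is a Curtius-type rearrangement of an N-acyl aminimide, the carbon group passing from the acyl carbon to nitrogen as the tertiary amine leaves.

What is the reactant? It is one neutral molecule with two formal charges on neighbouring atoms: N6 is drawn with a negative charge and N3 with a positive one. N3 bears three methyl groups and is bonded to N6. N6 is bonded to the acyl carbon C1, which holds O4 by a double bond. C1 is also bonded to C2, and C2 carries two methyl groups and one hydrogen. What comes out? Two neutral molecules. One is trimethylamine, which is N3 with its three methyl groups. The other is isopropyl isocyanate, in which C2 is bonded to N6 and C1 stands between N6 and O4. The C1-N6 bond rises to a double bond.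

The level is B3LYP-D3(BJ)/def2-SVP throughout, and the kind of energy is electronic; a solvent model enters by single points alone, on the geometries optimised in the gas phase; a barrier is counted from the reactant at its lowest located minimum. This step's barrier is 36.1 kcal/mol in a conductor-like polarizable continuum model of acetonitrile and 35.8 kcal/mol in the SMD (solvation model based on density) continuum model of acetonitrile, and the shift is -0.3 kcal/mol. Looking at all 33 counted steps of this class, a median shift of -0.3 kcal/mol is found, and a span of -0.4 kcal/mol to -0.1 kcal/mol for eight of ten; this step, itself counted, lies within that span. Should a further step of the class come up, the barrier in the conductor-like model of acetonitrile less 0.3 kcal/mol serves as the estimate of the one in the SMD model of acetonitrile; that estimate has a margin of 0.2 kcal/mol (so far does the span reach from its median); the margin is on the shift alone, not on how true either model is; the margin of this class is larger than half of its median shift (0.2 kcal/mol against 0.3 kcal/mol): in eight of ten counted steps the barrier shifts the same way, by -0.4 kcal/mol at one end and -0.1 kcal/mol at the other, so the class gives the direction and not the size. For the step at hand, 36.1 kcal/mol less 0.3 kcal/mol gives 35.8 kcal/mol, the very value computed in the SMD model of acetonitrile, to the tenth; without the 0.3 kcal/mol of the rule the gap is 0.3 kcal/mol.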